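`COc1ccc([N+:4]([BH3-:3])=[CH2:8])cc1>>COc1ccc([N:4]([BH2:3])[CH3:8])cc1`

`c1cc([N+:4]([BH3-:3])=[CH2:8])co1>>c1cc([N:4]([BH2:3])[CH3:8])co1`

One class holds both reactions shown: taken from left to right as drawn, either one is a hydride shift from boron to carbon in the Lewis adduct of a borane and an imine.

Both the 4-methoxyphenyl member and the 3-furyl member are built round the same three-atom stretch: B3 and C8, each bonded to N4, with H3 on B3. On the left-hand side of each reaction, N4 carries a formal plus charge and a double bond to the methylene carbon C8, and B3 carries a formal minus charge and three hydrogens, H3 among them. On the right-hand side of each, both formal charges are gone: B3 has two hydrogens, and C8 has three, the former H3 among them. The bond changes are the same in both reactions. H3-C8 forms, B3-H3 is lost, and C8-N4 drops to a single bond. The one group changed is the group on N4. In the 4-methoxyphenyl member it is a six-membered carbon ring with a methoxy group on the ring carbon opposite the one bonded to N4. In the 3-furyl member it is a five-membered ring holding one oxygen, joined to N4 through a ring carbon with no bond to that oxygen. On both sides of either reaction the group sits directly on N4, an atom whose bonds change, and the methoxy group and the ring oxygen stand further off.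

A difference of 1.0 kcal/mol or less is too close to call; above that, the lower reaction energy is the more negative or less positive one; for both members the reaction energy is taken between the reactant and the product, each at its lowest located minimum, right-hand side less left-hand side; what is compared throughout is the electronic reaction energy in the gas phase; structures are not part of the comparison: reactants and products are those optimised at B3LYP-D3(BJ)/def2-SVP for both levels.

At B3LYP/def2-SVP the 4-methoxyphenyl member shows a reaction energy of -30.6 kcal/mol, the 3-furyl member one of -32.4 kcal/mol: a difference of 1.8 kcal/mol, and the 3-furyl member lies lower.

The reaction energies at B3LYP-D3(BJ)/def2-SVP are -30.4 kcal/mol (the 4-methoxyphenyl member) and -32.2 kcal/mol (the 3-furyl member); the 3-furyl member's reaction energy is the lower of the two, by 1.8 kcal/mol.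

On paper, the 3-furyl member's reaction forwards and the 4-methoxyphenyl member's backwards add up to an exchange, whose energy is the 3-furyl member's reaction energy less the 4-methoxyphenyl member's.

On going from B3LYP/def2-SVP to B3LYP-D3(BJ)/def2-SVP the reaction energy of the 4-methoxyphenyl member shifts by +0.2 kcal/mol, the one of the 3-furyl member by +0.2 kcal/mol; the difference is -1.8 kcal/mol both times: unchanged to the tenth.

Within the class (115 counted pairs from 80 reactions), by size, reaction energies shift by 0.4 kcal/mol in the median and differences change by 0.3 kcal/mol; eight in ten differences change by no more than 0.6 kcal/mol; of 78 pairs with a lower member at B3LYP/def2-SVP, that member is still the lower at B3LYP-D3(BJ)/def2-SVP in 73, the other one in none, and the call is too close in 5; that count includes this pair.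

In the case of one more pair from this class, no correction is applied: the difference at B3LYP/def2-SVP is taken over at B3LYP-D3(BJ)/def2-SVP, and eight times out of ten that misses by 0.6 kcal/mol or less; of the 78 ranked pairs the ranking survives in 73; for a single reaction energy the median shift is 0.4 kcal/mol, above the difference's 0.3 kcal/mol yet under two times that; the accuracy of either level is not what these counts test.

The rule holds exactly here: the difference is the same to the tenth at both settings; the 3-furyl member stays the lower member, at B3LYP/def2-SVP and at B3LYP-D3(BJ)/def2-SVP.

How often such an estimate holds was counted on some computed cases of the class; for further cases it may hold less often.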